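A: Take the left side, `C[C:5]#[N+:7][N-:2]/[CH:3]=[C:6](/C1OCCO1)[CH3:4]`. C5, the nitrile carbon, carries a methyl group and is joined to N7, and N2 is bonded to C3 of a vinyl group. C6, the other carbon of that vinyl group, carries a five-membered ring with two oxygen atoms and the methyl carbon C4, which bears H4.

B: And the right side?

A: The right side is `C/[CH:5]=[N:7]/[N:2]=[CH:3]\[C:6](C1OCCO1)=[CH2:4]`. The former H4 stands on C5 there: H4-C4 breaks and H4-C5 forms. C4-C6 rises to a double bond, C3-N2 rises to a double bond, C5-N7 drops from a triple to a double bond, and C6-C3 drops to a single bond. As drawn, from left to right, this step is a [1,6] shift of hydrogen from a methyl group, cis to the dipole on the far carbon of the vinyl group, to the nitrile carbon of an N-vinyl nitrile imine, giving an azine. This shift is one of two rival steps of this nitrile imine, and this calculation does not show it to beat the other, ring closure to a 4H-pyrazole.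

B: Where was the saddle point located?

A: The saddle point and the minima on both sides were optimised at B3LYP-D3(BJ)/def2-SVP, and every other level is a single point on those geometries.

B: Then two questions are open. How far does the barrier differ from one level to the next, and how high is it at each level?

A: A word on the energies: unless something else is named, an energy here is an electronic energy at B3LYP-D3(BJ)/def2-SVP in the gas phase and a barrier is counted from the reactant at its lowest located minimum. Begin with the change of basis set alone: from B3LYP-D3(BJ)/def2-SVP to B3LYP-D3(BJ)/6-31G(d)//B3LYP-D3(BJ)/def2-SVP the barrier, counted from the reactant at its lowest located minimum, moves by 0.9 kcal/mol: the two values count as about the same; both barriers are in electronic energy in the gas phase.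

B: And with another functional?

A: Two basis sets belong to that one. From B3LYP-D3(BJ)/def2-SVP to M06-2X/6-311+G(d,p)//B3LYP-D3(BJ)/def2-SVP the barrier, counted from the reactant at its lowest located minimum, rises by 1.9 kcal/mol; both barriers are in electronic energy in the gas phase. From B3LYP-D3(BJ)/def2-SVP to M06-2X/6-31G(d)//B3LYP-D3(BJ)/def2-SVP the barrier, counted from the reactant at its lowest located minimum, rises by 2.0 kcal/mol; both barriers are in electronic energy in the gas phase.

B: One level remains.

A: From B3LYP-D3(BJ)/def2-SVP to ωB97X-D/6-311+G(d,p)//B3LYP-D3(BJ)/def2-SVP the barrier, counted from the reactant at its lowest located minimum, moves by 0.2 kcal/mol: the two values count as about the same; both barriers are in electronic energy in the gas phase.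

B: Now the barriers themselves, level by level.

A: On the geometries optimised at B3LYP-D3(BJ)/def2-SVP, the saddle point's and those of the minima on both sides, the barrier in electronic energy above the reactant at its lowest located minimum in the gas phase comes to 25.7 kcal/mol at B3LYP-D3(BJ)/def2-SVP, 24.8 kcal/mol at B3LYP-D3(BJ)/6-31G(d), 27.6 kcal/mol at M06-2X/6-311+G(d,p), 27.7 kcal/mol at M06-2X/6-31G(d) and 25.5 kcal/mol at ωB97X-D/6-311+G(d,p).

B: What about the product side of the step? How does the reaction energy read at these levels?

A: The calculation has a reaction energy of -18.0 kcal/mol at B3LYP-D3(BJ)/def2-SVP in the gas phase, in electronic energy, between the reactant and the product, each at its lowest located minimum. Beside it stands a reaction energy of -20.4 kcal/mol at B3LYP-D3(BJ)/6-31G(d)//B3LYP-D3(BJ)/def2-SVP in the gas phase, in electronic energy, between the reactant and the product, each at its lowest located minimum. Next comes a reaction energy of -21.8 kcal/mol at M06-2X/6-311+G(d,p)//B3LYP-D3(BJ)/def2-SVP in the gas phase, in electronic energy, between the reactant and the product, each at its lowest located minimum. The entry after that is a reaction energy of -21.8 kcal/mol at M06-2X/6-31G(d)//B3LYP-D3(BJ)/def2-SVP in the gas phase, in electronic energy, between the reactant and the product, each at its lowest located minimum. Last comes a reaction energy of -22.0 kcal/mol at ωB97X-D/6-311+G(d,p)//B3LYP-D3(BJ)/def2-SVP in the gas phase, in electronic energy, between the reactant and the product, each at its lowest located minimum.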